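The reactant of `C[S@@:7]([CH2:5][CH3:2])=[N:3]S(=O)(=O)C(F)(F)F>>[CH2:2]=[CH2:5].C[S:7][NH:3]S(=O)(=O)C(F)(F)F` is the sulfilimine `[CH3:2][CH2:5][S@:7](C)=[N:3]S(=O)(=O)C(F)(F)F`: its sulfur S7 carries a methyl group and an ethyl group and is drawn doubly bonded to N3, and N3 bears a trifluoromethanesulfonyl group through that group's own sulfur atom. The step drawn here, read from left to right, is a syn elimination of a sulfilimine over five centres, the nitrogen taking the beta hydrogen, giving an alkene and a sulfenamide. The ethyl group is joined to S7 through its methylene carbon C5, and its methyl end C2 is the beta carbon that holds H2. The atoms H2, C2, C5, S7 and N3 make up one open chain in the reactant, with H2 at one end and N3 at the other. S7 is drawn with a defined configuration. Two bonds break: H2-C2 and C5-S7. One bond forms: H2-N3, which joins the two ends of that chain. C2-C5 rises to a double bond. The products are ethene `[CH2:2]=[CH2:5]`, whose two methylene ends C2 and C5 share that double bond, and the sulfenamide `C[S:7][NH:3]S(=O)(=O)C(F)(F)F`, in which N3 bears the former H2 and is singly bonded to S7. Measured from the reactant at its lowest located minimum, the two barriers share one level, B3LYP-D3(BJ)/def2-SVP, which also gave geometries and harmonic frequencies; the gas counts as ideal, 1 atm, 298.15 K; in this class one molecule passes through the saddle point. A Gibbs free energy of activation adds to the electronic barrier the changes in zero-point energy, thermal enthalpy and, times minus the temperature, entropy. This step's barrier is 24.7 kcal/mol in electronic energy and 21.2 kcal/mol in free energy: a correction of -3.5 kcal/mol. In the 95 steps counted for this class the median correction is -3.6 kcal/mol, four in five from -4.2 kcal/mol to -3.1 kcal/mol; this step's correction lies inside that range. For a further step of the class: its electronic barrier less 3.6 kcal/mol, margin 0.6 kcal/mol: enough in at least four of five counted steps. 24.7 kcal/mol less 3.6 kcal/mol leaves 21.1 kcal/mol; computed: 21.2 kcal/mol; the gap, 0.1 kcal/mol, lies inside the margin. B3LYP-D3(BJ)/def2-SVP puts this step's electronic barrier too low: on the same geometries ωB97M-V/def2-TZVP gives 37.0 kcal/mol.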